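Student: What happens to this ring when its sulfur departs, and how high is the barrier?

Tutor: Read the groups off the drawing, `C[C@H:7]1[CH:3]=[C:4](C2CCCC2)[CH2:2][S:8]1(=O)=O>>C/[CH:7]=[CH:3]/[C:4](C1CCCC1)=[CH2:2].O=[S:8]=O`: C7 bears a methyl group and one hydrogen, C4 bears a cyclopentyl group, and S8 bears two oxygens.

The step drawn here, read from left to right, is a cheletropic loss of sulfur dioxide from a 3-sulfolene to a diene.

The reactant is a ring of five atoms, and going round it you meet S8, C7, C3, C4 and C2. C7 is a stereocentre as drawn, bonded to S8 and to C3. Its neighbour C3 carries one hydrogen and is joined to C4 by the one carbon-carbon double bond of the ring. C4 carries no hydrogen; its third partner is the cyclopentyl group, and no bond of that group stands among the bonds that change. C2 is a methylene group between C4 and S8. The sulfur is therefore flanked by two different carbons: C7 with its methyl group, and C2 with its two hydrogens.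

Now the bonds. Two bonds break, C7-S8 and C2-S8, and these are the two that tie the sulfur into the ring. Along the carbon chain, C7-C3 rises to a double bond, C4-C2 rises to a double bond, and C3-C4 drops to a single bond. The two oxygens stay on S8 throughout.

What is new is an open chain of four carbons with a double bond at each end. C7 now bears its methyl group and hydrogen at a double bond, drawn trans to C4, and is a stereocentre no longer. C2 is a methylene end. S8 and its two oxygens form a separate molecule, sulfur dioxide.

In this class one molecule passes through the saddle point; level, geometries and harmonic frequencies: B3LYP-D3(BJ)/def2-SVP; an ideal gas, 298.15 K, 1 atm; barriers count from the reactant at its lowest located minimum.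

A Gibbs free energy of activation adds to the electronic barrier the changes in zero-point energy, thermal enthalpy and, times minus the temperature, entropy.

A correction of -1.9 kcal/mol leads from 18.7 kcal/mol in electronic energy to 16.8 kcal/mol in free energy.

By itself the entropy term is -0.2 kcal/mol: on one molecule's way to the saddle point, translation and nearly all rotation stay as they were.

Four in five of 488 counted reactions of the class show a correction from -3.3 kcal/mol to -1.8 kcal/mol, median -2.6 kcal/mol; here it lies inside that range.

Taking 2.6 kcal/mol off the electronic barrier of each of these reactions gave the one in free energy to within 0.8 kcal/mol in at least four cases in five: the margin to keep.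

Here: 18.7 kcal/mol less 2.6 kcal/mol leaves 16.1 kcal/mol, against 16.8 kcal/mol computed: 0.7 kcal/mol apart, inside the margin. This step's electronic barrier is better taken from ωB97M-V/def2-TZVP, which on the same geometries gives 33.3 kcal/mol.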